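Look at this step, `CC(C)/[CH:2]=[S+:4]/[O-:9].Fc1cccc([C:8]#[CH:7])c1>>CC(C)[C@@H:2]1[S:4][O:9][CH:7]=[C:8]1c1cccc(F)c1`, and begin with the bonds you have to make and break. You make two, C2-C8 and O9-C7, and you break none outright. C2-S4 is a double bond on the left and drops to a single bond. C8-C7 is a triple bond in `C#Cc1cccc(F)c1` and a double bond in `CC(C)[C@@H]1SOC=C1c1cccc(F)c1`.

What do the ends of those bonds carry? C2 bears the isopropyl group, S4 is bonded to O9 on both sides of the arrow, C8 bears the fluorophenyl ring, and C7 keeps its hydrogen. Read around the product and you find that C2, S4, O9, C7 and C8 make up a five-membered ring.

The step drawn here, read from left to right, is a 1,3-dipolar cycloaddition of a sulfine (a thiocarbonyl oxide) to an alkyne.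

Where do the structures come from? The saddle point and the minima on both sides were optimised at B3LYP-D3(BJ)/def2-SVP in gas phase, and at that saddle point the reacting atoms form a ring of five atoms. Every other level you meet today is a single point on those structures. You have three questions to put to them. How high is the barrier at each level? What is the reaction energy at each level? How far does each barrier stand from the value at the level of the geometry?

Fix the convention now: unless something else is named, an energy here is an electronic energy at B3LYP-D3(BJ)/def2-SVP in the gas phase, and a barrier is counted from the separated molecules. Start from there, and the calculation arrives at a 9.4 kcal/mol barrier in electronic energy above the separated molecules at B3LYP-D3(BJ)/def2-SVP in the gas phase. Now the single points. The next one brings a 20.0 kcal/mol barrier in electronic energy above the separated molecules at B3LYP/6-31G(d)//B3LYP-D3(BJ)/def2-SVP in the gas phase. What comes after it? You get a 16.9 kcal/mol barrier in electronic energy above the separated molecules at PBE0-D3(BJ)/def2-TZVP//B3LYP-D3(BJ)/def2-SVP in the gas phase. The last single point yields a 15.0 kcal/mol barrier in electronic energy above the separated molecules at M06-2X/6-311+G(d,p)//B3LYP-D3(BJ)/def2-SVP in the gas phase.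

Now turn to the product side of the step. The level of the geometry supplies a reaction energy in electronic energy between the separate, relaxed molecules of the two sides at B3LYP-D3(BJ)/def2-SVP in the gas phase that comes to -66.4 kcal/mol. Taking the single points in the same order, you have a reaction energy in electronic energy between the separate, relaxed molecules of the two sides at B3LYP/6-31G(d)//B3LYP-D3(BJ)/def2-SVP in the gas phase that comes to -54.4 kcal/mol. Next stands a reaction energy in electronic energy between the separate, relaxed molecules of the two sides at PBE0-D3(BJ)/def2-TZVP//B3LYP-D3(BJ)/def2-SVP in the gas phase that comes to -55.3 kcal/mol. The last entry is a reaction energy in electronic energy between the separate, relaxed molecules of the two sides at M06-2X/6-311+G(d,p)//B3LYP-D3(BJ)/def2-SVP in the gas phase that comes to -62.8 kcal/mol.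

Back to the saddle point, then, and to your third question, with the levels in that same order. In electronic energy in the gas phase, the change from B3LYP-D3(BJ)/def2-SVP to B3LYP/6-31G(d)//B3LYP-D3(BJ)/def2-SVP raises the barrier, counted from the separated molecules, by 10.6 kcal/mol. For the next level, in electronic energy in the gas phase, the change from B3LYP-D3(BJ)/def2-SVP to PBE0-D3(BJ)/def2-TZVP//B3LYP-D3(BJ)/def2-SVP raises the barrier, counted from the separated molecules, by 7.5 kcal/mol. And for the last, in electronic energy in the gas phase, the change from B3LYP-D3(BJ)/def2-SVP to M06-2X/6-311+G(d,p)//B3LYP-D3(BJ)/def2-SVP raises the barrier, counted from the separated molecules, by 5.7 kcal/mol. Outside that comparison, ωB97M-V/def2-TZVP, which benchmarks usually find more accurate, gives this step a barrier of 20.7 kcal/mol and a reaction energy of -52.9 kcal/mol on the same geometries.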